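The question is how high the barrier of this step stands, and how that number depends on the starting point of the count and on the level of theory.

The step is `CS[C:9](=[S:1])[O:6][C@@H:8](C#N)[CH2:7]C(F)(F)F>>CS[C:9]([SH:1])=[O:6].N#C/[CH:8]=[CH:7]/C(F)(F)F`. C8 carries the cyano group and is bound to O6. Its neighbour C7 carries the trifluoromethyl group and H7. O6 is bound to C9, which also bears S1 as a thiocarbonyl sulfur and the methylthio group. As drawn, H7-S1 forms, H7-C7 breaks and C8-O6 breaks. C7-C8 rises to a double bond, O6-C9 rises to a double bond and C9-S1 drops to a single bond. The reacting atoms form a ring of six atoms at the transition state. The step drawn here, read from left to right, is a Chugaev elimination.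

From these structures the forecaster reasoned that the cyano group on C8 would resist positive charge at the carbon losing O6, and that this should raise the barrier above that of a plain secondary case. The forecaster reasoned that the trifluoromethyl group on C7 would acidify H7, and that this should lower the barrier. The forecaster judged that the raising effect would outweigh the lowering one.

For the energy of the whole step, the forecaster thought that a carbon-oxygen single bond and a carbon-hydrogen bond would be lost for a carbon-carbon pi bond and a sulfur-hydrogen bond. The forecaster reasoned that trading a weak carbon-sulfur double bond for a strong carbon-oxygen double bond would be the main driving term. Conjugation of the new alkene with the cyano group should help further. The step should therefore be close to thermoneutral and slightly uphill.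

Any number needs a convention first. Unless something else is named, an energy here is an electronic energy at ωB97M-V/def2-TZVP on geometries from B3LYP-D3(BJ)/def2-SVP in the gas phase and a barrier is counted from the reactant at its lowest located minimum. For this step the calculation finds a barrier of 44.5 kcal/mol at ωB97M-V/def2-TZVP//B3LYP-D3(BJ)/def2-SVP in the gas phase, in electronic energy, above the reactant at its lowest located minimum. On the height of the climb, the blind forecast of 35.0 kcal/mol for the barrier in electronic energy above the reactant at its lowest located minimum at ωB97M-V/def2-TZVP//B3LYP-D3(BJ)/def2-SVP in the gas phase proved 9.5 kcal/mol too low.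

A second starting point is the minimum at the reactant end of the path, a zero of its own. From there the calculation arrives at a barrier of 42.4 kcal/mol at ωB97M-V/def2-TZVP//B3LYP-D3(BJ)/def2-SVP in the gas phase, in electronic energy, above the minimum at the reactant end of the path.

The level of theory is the next thing to vary, on unchanged geometries. Keeping the structures of the saddle point and of the minima on both sides as B3LYP-D3(BJ)/def2-SVP gave them, the barrier in electronic energy above the reactant at its lowest located minimum in the gas phase is 37.0 kcal/mol at B3LYP-D3(BJ)/def2-SVP, 37.2 kcal/mol at B3LYP-D3(BJ)/6-31G(d), 45.3 kcal/mol at M06-2X/6-311+G(d,p), 37.9 kcal/mol at PBE0-D3(BJ)/def2-TZVP and 44.5 kcal/mol at ωB97M-V/def2-TZVP. Set against B3LYP-D3(BJ)/def2-SVP, B3LYP-D3(BJ)/6-31G(d)//B3LYP-D3(BJ)/def2-SVP moves the barrier, counted from the reactant at its lowest located minimum, by 0.2 kcal/mol: the two values count as about the same; both barriers are in electronic energy in the gas phase. Set against B3LYP-D3(BJ)/def2-SVP, PBE0-D3(BJ)/def2-TZVP//B3LYP-D3(BJ)/def2-SVP moves the barrier, counted from the reactant at its lowest located minimum, by 0.9 kcal/mol: the two values count as about the same; both barriers are in electronic energy in the gas phase. Set against B3LYP-D3(BJ)/def2-SVP, M06-2X/6-311+G(d,p)//B3LYP-D3(BJ)/def2-SVP raises the barrier, counted from the reactant at its lowest located minimum, by 8.3 kcal/mol; both barriers are in electronic energy in the gas phase.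

The last question is where the step leads. The step ends with a reaction energy of 9.4 kcal/mol at ωB97M-V/def2-TZVP//B3LYP-D3(BJ)/def2-SVP in the gas phase, in electronic energy, between the separate, relaxed molecules of the two sides. The blind forecast of 3.0 kcal/mol for the reaction energy in electronic energy between the separate, relaxed molecules of the two sides at ωB97M-V/def2-TZVP//B3LYP-D3(BJ)/def2-SVP in the gas phase proved 6.4 kcal/mol too low. The path shows a reaction energy of 1.2 kcal/mol at ωB97M-V/def2-TZVP//B3LYP-D3(BJ)/def2-SVP in the gas phase, in electronic energy, between the minima at the two ends of the path. The geometry's own level gives a reaction energy of 0.6 kcal/mol at B3LYP-D3(BJ)/def2-SVP in the gas phase, in electronic energy, between the minima at the two ends of the path.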